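What happens to the acetyl group in `CO/[C:1]([C:4](C(F)(F)F)=[O:8])=[C:7](\C)[O:3][C:6](C)=O>>CO/[C:1](=[C:4](\C(F)(F)F)[O:8][C:6](C)=O)[C:7](C)=[O:3]`, and how high is the barrier for it?

At C6 one bond has to be made and one broken: O8-C6 forms and O3-C6 breaks. C6 is the carbonyl carbon of the acetyl group, and its methyl group and its own doubly bonded oxygen stay untouched. Now read the left-hand side along the chain. C6 hangs on O3, and O3 hangs on C7. C7 also bears a methyl group and is joined by a double bond to C1. C1 bears the methoxy group and is joined by a single bond to C4. C4 bears the trifluoromethyl group and is doubly bonded to O8. So the chain O3, C7, C1, C4, O8 links an ester oxygen at one end to a ketone oxygen at the other. As drawn, the methoxy and methyl groups stand on the same side of the C1-C7 double bond, so C4 and O3 share the other side.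

Next comes the bookkeeping along that chain. O8 bears a new bond to C6, so O8-C4 drops to a single bond. C4 makes up for this through C4-C1, which rises to a double bond. C1 keeps four bonds in all, so C1-C7 drops to a single bond. C7 and O3 each have a bond to spare, so C7-O3 rises to a double bond. All six changes belong to the same step. On the right-hand side C7 is a ketone carbon bearing its methyl group, and O8 is an ester oxygen on C4. The acetyl group has passed from O3 to O8, and the two oxygens have traded roles.

How high is that step?

No structure was relaxed in a solvent: each number there rests on single points at the gas-phase geometries and is set against the gas phase; energies are electronic, at B3LYP-D3(BJ)/def2-SVP, the barrier counted from the minimum at the reactant end of the path; 0.5 kcal/mol or less counts as about the same. The calculation gives this acetyl transfer a barrier of 14.8 kcal/mol in the gas phase. Acetonitrile raises the barrier by 0.4 kcal/mol in the conductor-like model and leaves it unchanged to the tenth of a kcal/mol in SMD: both count as about the same as in the gas phase. Toluene raises the barrier by 0.2 kcal/mol in the conductor-like model and lowers it by 0.1 kcal/mol in SMD: both count as about the same as in the gas phase. Acetonitrile and toluene leave the barrier about where the other does, 0.2 kcal/mol apart, both in the conductor-like model. By charge is meant the IAO charge. The labelled atoms are the acetyl carbon C6, the ester oxygen O3, the ketone oxygen O8 and the chain carbons C1, C4 and C7; at them O8-C6 forms, O3-C6 breaks, C4-C1 and C7-O3 rise to double bonds, and O8-C4 and C1-C7 drop to single bonds. At the transition state the labelled atoms bear about as much charge, signs aside, as at the reactant end of the path. Of every 100 steps computed alike whose labelled atoms bear about as much charge, signs aside, at the transition state, acetonitrile in the conductor-like model lowers the barrier in 51, leaves it about the same in 33 and raises it in 16: this step is one of the 33 with about the same barrier; in SMD acetonitrile leaves this step's barrier about the same.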